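How high is the barrier between the two sides of this reaction?

The reaction as drawn is `c1cccc2c1[C@@H]1C[C@H]3C[C@@]([NH2+:5][C@@:10]([O-:8])(Oc4ccccc4)OC(C)(C)C)(C1)C[C@@H]2C3.c1cc[nH:9][c:7](=[O:3])c1>>[OH:8][C@:10](Oc1ccccc1)(OC(C)(C)C)[NH:5][C@@]12C[C@H]3c4c([C@H](C[C@@H](C2)C3)C1)cccc4.c1c[c:7]([OH:3])[n:9]cc1`.

In kind, the step is a proton relay by way of 2-pyridone which converts a zwitterionic tetrahedral adduct into the neutral one.

Which bonds have to change? In the substrate N5 bears a positive charge and two hydrogens, H5 among them, and O8 bears a negative charge; both atoms sit on C10. In the pyridone H9 sits on N9, and O3 is joined to C7, the ring atom next to N9. Across the arrow O8-H9 forms and H5-O3 forms, while N5-H5 breaks and N9-H9 breaks. Two bonds form and two break, and the formal charges of the substrate are gone in the product.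

What surrounds the reacting atoms? C10 carries four bonds to heteroatoms: to O8, to N5, to an oxygen with a tert-butyl group and to an oxygen with a phenyl ring. N5 also carries a polycyclic group that contains a benzene ring. The pyridone is a six-membered ring.

How do the two hydrogens stand between their old and new partners at the transition state? In the reactant the calculation finds N5-H5 measuring 1.05 Å at the reactant end of the path and N9-H9 measuring 1.05 Å in the path's first minimum. N9-H9 in the transition state, 1.36 Å, is longer than N5-H5, 1.12 Å.

And the two new bonds? O8-H9 at the saddle point, 1.14 Å, is shorter than H5-O3, 1.46 Å. The product shows O8-H9 of length 0.99 Å at the path's end and H5-O3 measuring 1.00 Å at the end of the path.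

Wiberg bond orders come from GFN2-xTB.

How far has each bond changed at the saddle point? For the new pair, the optimised structure shows a bond order of 0.52 for O8-H9 at the transition state and a bond order of 0.21 for H5-O3. For the old pair, it has a bond order of 0.67 for N5-H5 and a bond order of 0.34 for N9-H9.

What of the carbon-oxygen bonds beside the reacting hydrogens? The same structure has a bond order of 1.11 for C10-O8 and a bond order of 1.38 for O3-C7.

How high, then, is the barrier?

The source of both energies and geometries is OrbMol v2 (a neural network potential).

Counting starts at the reactant-side minimum, in gas-phase electronic energy, unless noted; in that minimum the molecules lie together as one complex.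

Between the two sides stands a 5.3 kcal/mol barrier. The path was followed from a single initial conformer.

Where does the step come out? The calculation closes it with a -2.1 kcal/mol reaction energy, between the path's two minima, with the products together as one complex. The potential was trained to match ωB97M-V in def2-TZVPD. To agree with DFT on similar steps, the energy of the saddle point was lowered by three tenths of a kcal/mol.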